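`[CH2:2]=[O+:3][O-:7].C1CC1[CH:8]=[CH2:4]>>C1CC1[C@H:8]1[O:7][O:3][CH2:2][CH2:4]1`

`[CH2:2]=[O+:3][O-:7].Brc1ccc([CH:8]=[CH2:4])cc1>>Brc1ccc([C@H:8]2[O:7][O:3][CH2:2][CH2:4]2)cc1`

The two reactions shown share their class: either one, taken from left to right as drawn, is a 1,3-dipolar cycloaddition of a carbonyl oxide to an alkene.

The one change between the two reactions is the group on C8: a cyclopropyl group in the cyclopropyl member, a 4-bromophenyl group in the 4-bromophenyl member. On the left-hand side of each reaction stand two molecules. The carbonyl oxide has its methylene carbon C2 doubly bonded to O3, which carries a positive formal charge, and O3 is joined to O7, which carries a negative one. The alkene has a double bond between C8 and the methylene carbon C4. The right-hand side of each reaction is a single molecule, a saturated five-membered ring of three carbon atoms and two adjacent oxygen atoms. In both members the right-hand side has two new bonds, C2-C4 and O7-C8. C2-O3 drops to a single bond, C4-C8 drops to a single bond, and the formal charges on O3 and O7 are gone. The changed group stands directly on C8, an atom whose bonds change: on the left an alkene carbon, on the right the ring carbon that also bears O7. The bromine atom of the 4-bromophenyl group stands at the benzene ring position opposite the point of attachment to C8.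

Structures are not part of the comparison: reactants and products are those of B3LYP-D3(BJ)/def2-SVP, and so are the harmonic frequencies; the level B3LYP-D3(BJ)/def2-SVP and the gas phase are common to the four reaction energies; a reaction energy is, for both members, the difference between the separate, relaxed molecules of the two sides, left-hand side subtracted from right-hand side; two reaction energies within 1.0 kcal/mol of each other are too close to call; otherwise the more negative one is named as the lower; the conditions behind a free energy are an ideal gas at 1 atm for each molecule, and 298.15 K; two molecules end as one in both reactions: translation and rotation are given up for vibration, a loss of entropy that the free energy counts and the electronic energy does not. For the reaction energy in electronic energy the calculation returns -69.2 kcal/mol for the cyclopropyl member and -65.7 kcal/mol for the 4-bromophenyl member, so that the cyclopropyl member lies 3.5 kcal/mol lower. The reaction energies in free energy are -50.9 kcal/mol (the cyclopropyl member) and -48.4 kcal/mol (the 4-bromophenyl member); the difference comes to 2.5 kcal/mol, and the lower value belongs to the cyclopropyl member. The 4-bromophenyl member's reaction energy less the cyclopropyl member's equals the energy of an exchange on paper, in which the 4-bromophenyl member's reaction runs forwards and the cyclopropyl member's backwards. On going from electronic energy to free energy the reaction energy of the cyclopropyl member shifts by +18.3 kcal/mol, the one of the 4-bromophenyl member by +17.3 kcal/mol; with its sign, the difference is +3.5 kcal/mol before and +2.5 kcal/mol after the change, 1.0 kcal/mol apart. From 175 reactions of this class 196 pairs were formed and counted: this change of the kind of energy shifts a reaction energy by 17.9 kcal/mol and the difference within a pair by 0.4 kcal/mol, median sizes; in eight pairs out of ten the difference changes by at most 0.8 kcal/mol; of 136 pairs with a lower member in electronic energy, that member is still the lower in free energy in 121, the other one in none, and the call is too close in 15; this pair is part of that count. If a further pair from the class is to be judged, take the difference as it stands in electronic energy and use that value in free energy: eight pairs out of ten stay within 0.8 kcal/mol; the lower member stays the lower in 121 of 136 pairs that can be ranked; for a single reaction energy the median shift is 17.9 kcal/mol, two times the difference's 0.4 kcal/mol or more; whether the harmonic treatment is right in itself, these counts do not say. The rule, applied to this pair, misses by 1.0 kcal/mol, outside the 0.8 kcal/mol allowed; and the cyclopropyl member keeps the lower reaction energy from electronic energy to free energy.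

How often such an estimate holds was counted on some computed cases of the class; for further cases it may hold less often.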